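Look at the reactant with me, `C[C:6]1([CH:1]=O)C[CH:4]1[CH:8]=O`, and start with what sits on the reacting atoms. You have a three-membered carbon ring. C6 carries a methyl group and the formyl carbon C1. Its ring neighbour C4 carries a hydrogen and the second formyl carbon, C8. The third ring atom is a plain methylene.

What has to happen to reach `C[C:6]1=[CH:4]C1` and `O=[CH:8][CH:1]=O`? Both formyl groups leave the ring: C6-C1 breaks, and C4-C8 breaks. The two carbonyl carbons are joined, so C1-C8 forms. The ring bond C6-C4 gains double-bond character. C1, C6, C4 and C8 are the four reacting atoms, and at the transition state they form a ring of four atoms.

What would you expect from the drawing alone? A forecaster who saw only the structures reasoned that such a four-centre exchange could not keep good orbital overlap all the way. It thought that the ring left over would be costlier than the one at the start, and it expected the barrier to be large for that reason. The forecaster argued that the two carbonyl carbons would resist approaching each other until radical-like character had built up on them. The cleavage of C4-C8 was therefore expected to run ahead of the closing of C1-C8. The forecaster pictured a late transition state, which should look like a stretched ring with two formyl fragments beside it. It concluded that the path would divide into a breaking stage and then a coupling stage.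

Now walk along the computed path. Two conventions come in here. On energies, barriers are counted from the minimum at the reactant end of the path; unless something else is named they are given in electronic energy, in the gas phase, at B3LYP-D3(BJ)/def2-SVP. On bonding, by bond order is meant the Wiberg bond order in the IAO basis, by charge the IAO charge.

Where do the four atoms stand at the start of the stretch? Watch the distance between the two carbonyl carbons and the two exocyclic bonds: 1% into the stretch of the path in which the bonds change, the electronic energy at B3LYP-D3(BJ)/def2-SVP in the gas phase stands at 23.1 kcal/mol above the minimum at the reactant end of the path; C1-C8 is 2.36 Å long (bond order 0.04), C6-C1 is 1.59 Å long (0.92), C4-C8 is 1.49 Å long (0.99).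

Which of the two exocyclic bonds gives way ahead of the other? Along the path C6-C1 changes before C4-C8.

Where is the top of the path? The transition state lies at 64% of the stretch of the path in which the bonds change. Its position along the bond changes: the blind forecast that the transition state would be late holds: judged by how far the bond changes have come, the transition state is late.

How high is that top? The path's own level gives a barrier in electronic energy above the minimum at the reactant end of the path at B3LYP-D3(BJ)/def2-SVP in the gas phase that comes to 93.3 kcal/mol. A single-point energy on the same geometries yields a barrier in electronic energy above the minimum at the reactant end of the path at ωB97M-V/def2-TZVP//B3LYP-D3(BJ)/def2-SVP in the gas phase that comes to 95.5 kcal/mol. As for the height, the blind forecast of 68.0 kcal/mol for the barrier in electronic energy above the minimum at the reactant end of the path at B3LYP-D3(BJ)/def2-SVP in the gas phase came out 25.3 kcal/mol too low.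

Now step past the summit and look at the same three bonds again, above all at the pair that shares C8: 75% into the stretch of the path in which the bonds change, the electronic energy at B3LYP-D3(BJ)/def2-SVP in the gas phase stands at 86.8 kcal/mol above the minimum at the reactant end of the path; C1-C8 is 1.61 Å long (bond order 0.85), C6-C1 is 2.42 Å long (0.05), C4-C8 is 1.79 Å long (0.46).

What, then, of the sequence at C8? The blind forecast that C4-C8 would change before C1-C8 along the path does not hold: along the path C4-C8 lags behind C1-C8.

One question is left, the number of stages in the path. The forecast that the path would run in two stages does not hold: the path has a single stage.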